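The forecaster in this case could see the structures, the bonds that change, the level and the medium; it could see no number from the calculation. The step as drawn is `FC(F)[C:3]1=[C:6](C(F)(F)F)[O:9][C:4](=[O:1])[C:10]1=[O:5]>>[O+:1]#[C-:4].FC(F)[C:3]([C:6](C(F)(F)F)=[O:9])=[C:10]=[O:5]`. As drawn, from left to right, this step is a loss of carbon monoxide from a furan-2,3-dione to an alpha-oxoketene.

The reactant is a five-membered ring. Inside it C4 carries O1 and stands between O9 and C10, C10 carries O5, and C3 and C6 share a double bond. The difluoromethyl group sits on C3 and the trifluoromethyl group on C6, which is also bonded to O9. Two bonds break, O9-C4 and C4-C10, and C4 leaves with O1 as carbon monoxide. In what remains, O9-C6 rises to a double bond, C3-C6 drops to a single bond and C10-C3 rises to a double bond, while in the departing carbon monoxide C4-O1 rises to a triple bond.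

The forecaster reasoned that a neutral closed-shell carbon monoxide leaving a conjugated fragment, with no radical character along the way, should keep the barrier in check. It expected C4-C10 to be the more stretched of the two, because the electrons left on C10 should join the forming ketene at once. It reasoned that O9-C4 would be held back by lone-pair donation from O9 into the carbonyl at C4. It pictured the transition state midway along the path, with both bonds weakened and the ketene still unfinished.

The first question is how high the step stands. Barriers are counted from the minimum at the reactant end of the path; unless something else is named they are given in electronic energy, in the gas phase, at ωB97M-V/def2-TZVP//B3LYP-D3(BJ)/def2-SVP. For the overall step the calculation places a reaction energy of 6.6 kcal/mol in electronic energy between the minima at the two ends of the path at ωB97M-V/def2-TZVP//B3LYP-D3(BJ)/def2-SVP in the gas phase. The climb to the saddle point comes out as a 23.5 kcal/mol barrier in electronic energy above the minimum at the reactant end of the path at ωB97M-V/def2-TZVP//B3LYP-D3(BJ)/def2-SVP in the gas phase. The blind forecast of 30.0 kcal/mol for the barrier in electronic energy above the minimum at the reactant end of the path at ωB97M-V/def2-TZVP//B3LYP-D3(BJ)/def2-SVP in the gas phase was 6.5 kcal/mol too high.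

The next question is how far the two breaking bonds have stretched. The path opens with an O9-C4 distance of 1.40 Å at the reactant end of the path and reaches an O9-C4 distance of 2.12 Å at the transition state. Concerning that bond, the forecast of 1.75 Å for O9-C4 was 0.37 Å too short. The carbon-carbon bond runs from a C4-C10 distance of 1.56 Å at the reactant end of the path to a C4-C10 distance of 2.02 Å at the transition state. The forecast of 2.10 Å for C4-C10 was 0.08 Å too long, which counts as a hit. The guess that C4-C10 would be the more stretched of the two does not hold: O9-C4 has stretched further.

Bond orders and charges give a second view of the same structure. The charges are IAO charges and the bond orders are of Wiberg's kind, in the IAO basis, at B3LYP-D3(BJ)/def2-SVP. The breaking bonds stand at a bond order of 0.21 for O9-C4 at the transition state and a bond order of 0.40 for C4-C10. In the ring skeleton the saddle point carries a bond order of 1.63 for O9-C6, a bond order of 1.34 for C10-C3 and a bond order of 1.23 for C3-C6. The two carbon-oxygen bonds at C4 and C10 show a bond order of 2.43 for C4-O1 and a bond order of 1.99 for C10-O5. At C4 the path shows 0.47 e on C4 at the reactant end of the path and 0.30 e on C4 at the transition state. C10 has 0.31 e on C10 at the reactant end of the path and 0.44 e on C10 at the transition state. O9 has -0.30 e on O9 at the reactant end of the path and -0.38 e on O9 at the transition state.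

Along the path the bonds change in one stage, and along the path O9-C4 changes before C4-C10. How far each bond has come is the last question. O9-C4 has covered 79% of the way to its product bond order at the transition state, and C4-C10 has covered 54% of the way to its product bond order. On average the two breaking bonds stand at 66% of their change in bond order, with a synchronicity of 0.82 at the transition state. The blind forecast that the transition state would be central does not hold: the saddle point is late.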